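What happens, bond by bond, in the step `O=C(C(F)(F)F)/[CH:2]=[S+:3]/[O-:7].c1cc(C[C:4]#[CH:1])co1>>O=C(C(F)(F)F)[C@H:2]1[S:3][O:7][CH:1]=[C:4]1Cc1ccoc1`, and how high is its barrier?

Of the two molecules, partner A is `O=C(/[CH:2]=[S+:3]/[O-:7])C(F)(F)F`, which bears C2, S3 and O7, and partner B is `[CH:1]#[C:4]Cc1ccoc1`, which bears C1 and C4. Partner A has the HOMO of partner A at -8.2 eV at B3LYP-D3(BJ)/def2-SVP and the LUMO of partner A at -4.0 eV at B3LYP-D3(BJ)/def2-SVP. Partner B has the HOMO of partner B at -6.4 eV at B3LYP-D3(BJ)/def2-SVP and the LUMO of partner B at 0.1 eV at B3LYP-D3(BJ)/def2-SVP. Which pairing of a filled with an empty orbital lies closer? Here the gap from the HOMO of partner B to the LUMO of partner A at B3LYP-D3(BJ)/def2-SVP, 2.4 eV, is smaller than the gap from the HOMO of partner A to the LUMO of partner B at B3LYP-D3(BJ)/def2-SVP, 8.3 eV.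

The step drawn here, read from left to right, is a 1,3-dipolar cycloaddition of a sulfine (a thiocarbonyl oxide) to an alkyne. This sulfine has two forms, and this step starts from the one with the larger group on carbon across from the oxygen; its barrier and reaction energy count from that form alone.

Now the structures. In partner A, C2 bears a hydrogen and a carbonyl group that ends in the trifluoromethyl group. C2 is doubly bonded to S3, which carries O7; S3 bears the formal positive charge and O7 the formal negative one. In partner B, C1 is the terminal alkyne carbon with its hydrogen, and C4 bears a methylene group joined to a furan ring. Two bonds form, C2-C4 and O7-C1, and a ring of five atoms closes. C2-S3 drops to a single bond, and C4-C1 drops to a double bond. In the product the carbonyl group stays on C2 and the methylene group on C4.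

How long are the new bonds at the saddle point? The optimised structure, with a single imaginary frequency of 468i cm-1, has C2-C4 at 2.28 Å and O7-C1 at 2.05 Å at the transition state.

Does either new bond stand further along? Charges are IAO charges and bond orders are Wiberg bond orders in the IAO basis, at B3LYP-D3(BJ)/def2-SVP. The saddle point has a C2-C4 bond order of 0.31 at the transition state and an O7-C1 bond order of 0.35. C2-C4 has made 31% of its change in bond order, and O7-C1 has made 32% of its change in bond order. O7-C1 and C2-C4 are about equally far along at the transition state, with a synchronicity of 0.98 at the transition state. The other bonds of the ring stand at a C2-S3 bond order of 1.28 at the transition state, a C4-C1 bond order of 2.44 and an S3-O7 bond order of 1.17.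

What of the charges on the two ends of O7-C1? C1 bears -0.23 e on C1 at the reactant end of the path and -0.12 e on C1 at the transition state. O7 bears -0.72 e on O7 at the reactant end of the path and -0.64 e on O7 at the transition state.

Where between reactant and product does this structure lie? In the calculation, the saddle point is early, and along the path the bonds change in one stage.

How high is the climb, and where does the step end? Unless something else is named, barriers are counted from the separated molecules and given in free energy (low modes after Grimme, 1 M), in the gas phase, at M06-2X/def2-TZVP//B3LYP-D3(BJ)/def2-SVP. The calculation gives a 34.5 kcal/mol barrier at M06-2X/def2-TZVP//B3LYP-D3(BJ)/def2-SVP in the gas phase, in free energy (low modes after Grimme, 1 M), above the separated molecules. The step ends with a -35.2 kcal/mol reaction energy at M06-2X/def2-TZVP//B3LYP-D3(BJ)/def2-SVP in the gas phase, in free energy (low modes after Grimme, 1 M), between the separate, relaxed molecules of the two sides.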